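At the reactant end of the path, before any bond has started to change, the two molecules stand as drawn: `[NH:2]=[NH+:6][NH-:9].CO[CH:7]=[CH2:3]>>CO[C@@H:7]1[NH:9][NH:6][NH:2][CH2:3]1`. As drawn, from left to right, this step is a 1,3-dipolar cycloaddition of an azimine to an alkene.

What is the first molecule? The azimine `[NH:2]=[NH+:6][NH-:9]` is a chain of three nitrogen atoms, N2, N6 and N9, each bearing one hydrogen. N2 is joined to N6 by a double bond, and N6 is joined to N9 by a single bond. The central atom N6 carries the formal positive charge and the end atom N9 the formal negative charge, while N2, the other end, is formally neutral. Hydrogen is the one substituent on all three atoms.

And the second molecule? The alkene `CO[CH:7]=[CH2:3]` has its double bond between C3 and C7. C3 is a methylene end, with two hydrogens. C7 bears one hydrogen and a methoxy group, whose oxygen is bonded directly to C7. That methoxy group is the one substituent of the alkene.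

Which bonds are new? Two bonds form, both between the two molecules. The new bond N2-C3 joins the formally neutral end of the chain to the methylene end of the alkene. The new bond N9-C7 joins the negatively charged end of the chain to the carbon that bears the methoxy group.

What happens to the bonds already there? As drawn, none of them breaks. N2-N6 drops to a single bond, and C3-C7 drops to a single bond. N6-N9 is drawn as a single bond on both sides of the reaction. The formal charges on N6 and N9 are absent from the drawn product, which is neutral, and each nitrogen still bears its hydrogen.

What comes out at the other end? The product `CO[C@@H:7]1[NH:9][NH:6][NH:2][CH2:3]1` is a saturated ring of five atoms, with three nitrogens in a row and two carbons. C7 stands between C3 and N9 and bears the methoxy group and one hydrogen, and it is a stereocentre as drawn. C3 is a methylene group between C7 and N2.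

What shape lies between these two ends? At the saddle point the reacting atoms form a ring of five atoms, and the transition state is endo.

How far along the path does that saddle point lie?

Energies are electronic, at B3LYP-D3(BJ)/def2-SVP in the gas phase, counted from the complex of the two partners; how far a bond has come means the share made of its change in Wiberg bond order between the path's two ends. 20.7 kcal/mol is the barrier, -23.1 kcal/mol the reaction energy. The saddle point in numbers: N2-C3 2.08 Å (bond order 0.44) and N9-C7 2.17 Å (bond order 0.37).

There the two forming bonds have come 40% of their way on the mean; in its class, 45 steps computed alike, the median is 39% and eight of ten lie between 35% and 41%: this step lies at the upper edge of that span, within a point of its end. Cut in two at their median reaction energy, -26.9 kcal/mol, these steps part so: the more downhill half has its saddle points at a median of 38%, the other half at 40%: in this class the bonds have come less far at the saddle points of the more downhill steps; this step is of the less downhill half. Three classes, computed alike and ordered by their median reaction energies, each with that median and, behind it, the median of how far the bonds have come at its saddle points: 165 steps of the kind a Curtius rearrangement: -47.7 kcal/mol, 35%; this step's own class, 45 steps: -26.9 kcal/mol, 39%; 152 steps of the kind a [1,5]-sigmatropic shift of a silyl group around a cyclopentadiene ring: +1.4 kcal/mol, 51%. Within 4 points of the median of this step's class: there lie eight of ten or more of its steps, and so much a next step of the class has to allow for; less far the more downhill that next step is. At the more reliable ωB97M-V/def2-TZVP the median reaction energy for the Curtius rearrangement would be about -56 kcal/mol in place of -47.7 kcal/mol.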